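Start with the bonds that have to be made and broken in `COC[NH2+:1][BH3-:4].C1CC1[CH:8]=[O:6]>>COC[NH:1][BH2:4].C1CC1[CH2:8][OH:6]`: H1-O6 and H4-C8 form, while H1-N1 and B4-H4 break. Keep those four bonds in mind: the whole walk is told through them. As drawn, from left to right, this step is a transfer of two hydrogens from an amine borane to a carbonyl group.

Go through the left side with me, atom by atom. In `COC[NH2+:1][BH3-:4]`, N1 carries a formal plus charge and B4 a formal minus charge. You see that N1 holds H1, a second hydrogen and a methoxymethyl group, and that B4 holds H4 and two further hydrogens. N1 and B4 are joined to each other, and they stay joined on the right side of the arrow. In `C1CC1[CH:8]=[O:6]`, C8 holds one hydrogen, a ring, and O6 through a double bond. That ring has three carbon atoms, and it stands unchanged on both sides of the arrow. The methoxymethyl group stands alike on both sides too.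

Now read the right side. In `COC[NH:1][BH2:4]`, the formal charges on N1 and B4 are gone; N1 holds one hydrogen and B4 holds two. In `C1CC1[CH2:8][OH:6]`, the former H4 sits on C8 and the former H1 sits on O6, and C8-O6 drops to a single bond. H4 and H1 are the two atoms that cross from one molecule to the other.

Two things to settle for the walk along the path. Here the level is B3LYP-D3(BJ)/def2-SVP in the gas phase, energies are told in electronic energy and a barrier is measured from the complex of the two partners, save where something else is named. By bond order is meant the Wiberg bond order in the IAO basis, by charge the IAO charge.

Now follow the path from the left, with your eye on H4 and H1. 26% of the way along the stretch of the path in which the bonds change, the electronic energy at B3LYP-D3(BJ)/def2-SVP in the gas phase lies 13.6 kcal/mol above the complex of the two partners; H1-O6 measures 1.50 Å (bond order 0.17), H4-C8 measures 1.60 Å (0.23), H1-N1 measures 1.07 Å (0.71), B4-H4 measures 1.27 Å (0.72). Along the path the bonds change in one stage.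

Where does the transition state lie? 37% of the stretch of the path in which the bonds change lies before the transition state. Is that early or late, going by the bond changes? Judged by how far the bond changes have come, the transition state is early. How high is it? You get a 15.8 kcal/mol barrier in electronic energy above the complex of the two partners at B3LYP-D3(BJ)/def2-SVP in the gas phase. Beside it stands an 18.8 kcal/mol barrier in electronic energy above the complex of the two partners at ωB97M-V/def2-TZVP//B3LYP-D3(BJ)/def2-SVP in the gas phase.

And what do H1-N1 and B4-H4 look like beyond the barrier? 96% of the way along the stretch of the path in which the bonds change, the electronic energy at B3LYP-D3(BJ)/def2-SVP in the gas phase lies 3.8 kcal/mol below the complex of the two partners; H1-O6 measures 0.97 Å (bond order 0.81), H4-C8 measures 1.11 Å (0.89), H1-N1 measures 1.98 Å (0.06), B4-H4 measures 2.04 Å (0.05). At 96% of that stretch the path is not yet at its end: the energy there lies 6.6 kcal/mol above the minimum at the product end of the path. The calculation gives a -10.4 kcal/mol reaction energy in electronic energy between the minima at the two ends of the path at B3LYP-D3(BJ)/def2-SVP in the gas phase.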